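A forecaster was shown the structures of one step, the bonds that change and what was asked, and saw no number of the calculation: `c1ccc(CSc2ncc([CH:8]=[O:11])cn2)cc1.O=[C:10]([C@@H]1CCC[N:5]1[C:3]1=[CH:4]CCCC1)[OH:9]>>O=[C:10]([C@@H]1CCC/[N+:5]1=[C:3]1\CCCC[C@@H:4]1[C@@H:8](c1cnc(SCc2ccccc2)nc1)[OH:11])[O-:9]`. This is an addition of a proline enamine to an aldehyde. In the reactants, C8 is the aldehyde carbon of the substrate, C3-C4 is the double bond of the enamine, N5 is bonded to C3, and H9 is bonded to O9 of the acid. Across the arrow, C8-C4 forms, O11-H9 forms and H9-O9 breaks. As drawn, C3-C4 drops to a single bond, N5-C3 rises to a double bond and O11-C8 drops to a single bond. The drawn product has a positive formal charge on N5 and a negative one on O9.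

The forecaster reasoned that the electron-poor ring should make C8 a good electrophile. It reasoned that the electron-rich enamine and the internal assistance of the acid should keep the intrinsic electronic barrier small. The forecaster expected the transition state to lie close to the electronic energy of the separated molecules, or slightly below it. The forecaster judged that charge separation would be costly, but that the close contact of the two charged centres would limit that penalty. Joining two molecules into one ordered structure should cost translational and rotational entropy, and the forecaster concluded that the free energy barrier would be almost entirely entropic in origin. The forecaster reasoned that the activated aldehyde would favour a somewhat early carbon-carbon bond. It argued that the need to build alkoxide character before the proton moved would pull that bond toward a fairly advanced state. It reasoned that O11 would be strongly basic and a carboxylate a much weaker base. It expected the proton to be well advanced in its transfer at the transition state, though not fully transferred.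

From here on, the scale is gas-phase free energy (298 K, 1 atm, low modes after Grimme), and a barrier counts from the separated molecules, unless said otherwise. Geometries and energies were computed with OrbMol v2, a neural network potential. The step has a barrier that comes to 22.1 kcal/mol. The blind forecast of 14.0 kcal/mol for the barrier came out 8.1 kcal/mol too low. Only one starting conformer was followed.

The Wiberg bond orders come from GFN2-xTB. The optimised structure has C8-C4 at 1.97 Å at the transition state. The forecast of 1.95 Å for C8-C4 came out 0.02 Å too short. The same structure shows C8-C4 with a bond order of 0.44, and the product has C8-C4 at 1.58 Å at the product end of the path. Around the enamine nitrogen, the computed structure has C3-C4 with a bond order of 1.30 at the transition state and N5-C3 with a bond order of 1.39. At the two oxygen-bearing carbons it has O11-C8 with a bond order of 1.39 and O9-C10 with a bond order of 1.26. For the hydrogen H9, the picture at the saddle point shows H9-O9 with a bond order of 0.60 and O11-H9 with a bond order of 0.22. The reactants have H9-O9 at 0.98 Å at the reactant end of the path, and the product has O11-H9 at 0.99 Å at the product end of the path. H9-O9 at the transition state, 1.07 Å, is shorter than O11-H9, 1.39 Å. The blind forecast of 1.20 Å for O11-H9 at the transition state came out 0.19 Å too short. The potential was fitted to reproduce ωB97M-V/def2-TZVPD. The numbers include one correction fitted to DFT on like steps: the energy of the saddle point was lowered by three tenths of a kcal/mol.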